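The groups on the reacting atoms can be read straight off the drawing: `C[Se@:5](=[O:1])[C@@:4]1(C2OCCO2)CCC[CH2:9]1>>C[Se:5][OH:1].C1C[C:4](C2OCCO2)=[CH:9]C1`. The step drawn here, read from left to right, is a selenoxide syn elimination. The left side is one molecule, built on a cyclopentane ring. Se5 carries a methyl group and O1, the latter drawn with a double bond, and its third bond runs to the ring carbon C4. C4 has no hydrogen: besides Se5 and its two ring neighbours it bears a dioxolane ring, attached through the carbon that sits between the two oxygens of that ring. C9, a ring neighbour of C4, is a methylene carbon, and H9 is one of its two hydrogens. The right side is two molecules. One is the selenenic acid `C[Se:5][OH:1]`, with a methyl group and a hydroxyl group on selenium. The other is the cyclopentene `[CH:9]1=[C:4](C2OCCO2)CCC1`, with the dioxolane ring on C4 and one hydrogen on C9. H9 passes from C9 to O1: H9-O1 forms and H9-C9 breaks. C4-Se5 breaks as well. C9-C4 rises to a double bond. The selenium-oxygen bond, drawn double on the left, is drawn single on the right. Each reaction energy is taken between the separate, relaxed molecules of the two sides; the geometries come from B3LYP-D3(BJ)/def2-SVP and stay the same at both levels; the comparison is of electronic energies in the gas phase. For this step the calculation gives a reaction energy of 1.1 kcal/mol at M06-2X/def2-TZVP and of 2.6 kcal/mol at ωB97M-V/def2-TZVP: the reaction energy shifts by +1.5 kcal/mol. Over 99 counted steps of this class, the shift has a median of +1.0 kcal/mol, eight of ten from +0.6 kcal/mol to +1.4 kcal/mol; this step is among those counted and lies over that span. For a further step in this class, its reaction energy at M06-2X/def2-TZVP plus 1.0 kcal/mol stands for the one at ωB97M-V/def2-TZVP, allowing 0.4 kcal/mol, as far as that span reaches from the median; what the margin covers is the shift's spread among the counted steps, not the error of either level. This step by the rule: 1.1 kcal/mol plus 1.0 kcal/mol comes to 2.1 kcal/mol; at ωB97M-V/def2-TZVP the calculation gives 2.6 kcal/mol; the difference, 0.5 kcal/mol, is outside the margin.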